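The bonds at stake can be read from the labelled reaction `COC(=O)[C:9]([C:2](CC#N)=[CH2:7])=[N+:1]=[N-:6]>>COC(=O)[C:9]1=[C:2](CC#N)[CH2:7][N:6]=[N:1]1`. C7-N6 is the bond to be made, joining the methylene end of the vinyl group to the terminal nitrogen of the diazo group. In the same step C2-C9 rises to a double bond, and C7-C2 and C9-N1 each drop to a single bond. The product, `COC(=O)C1=C(CC#N)CN=N1`, has a five-membered ring that holds both nitrogen atoms and carries the ester group and the side chain ending in the cyano group.

The step drawn here, read from left to right, is a 1,5-electrocyclisation of a vinyldiazo compound to a 3H-pyrazole.

How high is the barrier of this step? What does that height become when the electronic energy gives way to other kinds of energy, and when other levels of theory or another medium are applied to the same geometries? Where does the step end, measured from its start?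

A number for the barrier needs a convention, and here barriers are counted from the reactant at its lowest located minimum; unless something else is named they are given in electronic energy, in the gas phase, at ωB97M-V/def2-TZVP//B3LYP-D3(BJ)/def2-SVP. The saddle point of this step presents a barrier in electronic energy above the reactant at its lowest located minimum at ωB97M-V/def2-TZVP//B3LYP-D3(BJ)/def2-SVP in the gas phase that comes to 28.6 kcal/mol.

This figure is the starting point for the other kinds of energy. Zero-point energy is the vibrational energy that a molecule keeps even in the lowest state of each of its vibrations. Once that term enters, the calculation arrives at a barrier in electronic energy with zero-point energy above the reactant at its lowest located minimum at ωB97M-V/def2-TZVP//B3LYP-D3(BJ)/def2-SVP in the gas phase that comes to 27.6 kcal/mol. Going from electronic energy to electronic energy with zero-point energy at B3LYP-D3(BJ)/def2-SVP in the gas phase lowers the barrier, counted from the reactant at its lowest located minimum, by 1.1 kcal/mol.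

Enthalpy comes next, with a barrier in enthalpy above the reactant at its lowest located minimum at ωB97M-V/def2-TZVP//B3LYP-D3(BJ)/def2-SVP in the gas phase that comes to 27.0 kcal/mol. Going from electronic energy to enthalpy at B3LYP-D3(BJ)/def2-SVP in the gas phase lowers the barrier, counted from the reactant at its lowest located minimum, by 1.6 kcal/mol.

Free energy in the harmonic treatment brings a barrier in free energy (harmonic, 1 atm) above the reactant at its lowest located minimum at ωB97M-V/def2-TZVP//B3LYP-D3(BJ)/def2-SVP in the gas phase that comes to 28.9 kcal/mol. Going from electronic energy to free energy (harmonic, 1 atm) at B3LYP-D3(BJ)/def2-SVP in the gas phase moves the barrier, counted from the reactant at its lowest located minimum, by 0.3 kcal/mol, which counts as about the same. A change of standard state alone leaves the step with a barrier in free energy (harmonic, 1 M) above the reactant at its lowest located minimum at ωB97M-V/def2-TZVP//B3LYP-D3(BJ)/def2-SVP in the gas phase that comes to 28.9 kcal/mol. The treatment of the low modes is the next choice, and it leads to a barrier in free energy (low modes after Grimme, 1 atm) above the reactant at its lowest located minimum at ωB97M-V/def2-TZVP//B3LYP-D3(BJ)/def2-SVP in the gas phase that comes to 28.4 kcal/mol. With both choices changed, the step has a barrier in free energy (low modes after Grimme, 1 M) above the reactant at its lowest located minimum at ωB97M-V/def2-TZVP//B3LYP-D3(BJ)/def2-SVP in the gas phase that comes to 28.4 kcal/mol.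

Now the kind of energy stays fixed at the electronic one and the method changes, on unchanged geometries. On the geometries optimised at B3LYP-D3(BJ)/def2-SVP, the saddle point's and those of the minima on both sides, the barrier in electronic energy above the reactant at its lowest located minimum in the gas phase comes to 27.6 kcal/mol at B3LYP-D3(BJ)/def2-SVP, 27.4 kcal/mol at PBE0-D3(BJ)/def2-SVP, 29.5 kcal/mol at ωB97X-D/def2-SVP, 29.6 kcal/mol at ωB97X-D/def2-TZVP and 28.6 kcal/mol at ωB97M-V/def2-TZVP. For the first comparison, in electronic energy in the gas phase, the change from B3LYP-D3(BJ)/def2-SVP to PBE0-D3(BJ)/def2-SVP//B3LYP-D3(BJ)/def2-SVP moves the barrier, counted from the reactant at its lowest located minimum, by 0.1 kcal/mol, which counts as about the same. Next, in electronic energy in the gas phase, the change from B3LYP-D3(BJ)/def2-SVP to ωB97X-D/def2-SVP//B3LYP-D3(BJ)/def2-SVP raises the barrier, counted from the reactant at its lowest located minimum, by 1.9 kcal/mol. And finally, in electronic energy in the gas phase, the change from B3LYP-D3(BJ)/def2-SVP to ωB97X-D/def2-TZVP//B3LYP-D3(BJ)/def2-SVP raises the barrier, counted from the reactant at its lowest located minimum, by 2.0 kcal/mol.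

The medium is the last variable, and two continuum treatments of each of two solvents are at hand. Taking one solvent, going from the gas phase to a conductor-like polarizable continuum model of toluene at B3LYP-D3(BJ)/def2-SVP, in electronic energy, moves the barrier, counted from the reactant at its lowest located minimum, by 0.4 kcal/mol, which counts as about the same, and going from the gas phase to the SMD (solvation model based on density) continuum model of toluene at B3LYP-D3(BJ)/def2-SVP, in electronic energy, moves the barrier, counted from the reactant at its lowest located minimum, by 0.8 kcal/mol, which counts as about the same. Taking the other, going from the gas phase to a conductor-like polarizable continuum model of acetonitrile at B3LYP-D3(BJ)/def2-SVP, in electronic energy, moves the barrier, counted from the reactant at its lowest located minimum, by 0.7 kcal/mol, which counts as about the same, and going from the gas phase to the SMD (solvation model based on density) continuum model of acetonitrile at B3LYP-D3(BJ)/def2-SVP, in electronic energy, lowers the barrier, counted from the reactant at its lowest located minimum, by 1.6 kcal/mol.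

The step has a reaction energy in electronic energy between the minima at the two ends of the path at B3LYP-D3(BJ)/def2-SVP in the gas phase that comes to -2.2 kcal/mol. The step also has a reaction energy in electronic energy between the minima at the two ends of the path at ωB97M-V/def2-TZVP//B3LYP-D3(BJ)/def2-SVP in the gas phase that comes to -8.6 kcal/mol.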